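The 3-furyl member: `C/[CH:2]=[N+:7](/C)[O-:1].c1cc(C[C:4]#[CH:3])co1>>C[C@H:2]1[N:7](C)[O:1][CH:3]=[C:4]1Cc1ccoc1`. The trifluoromethoxy member: `C/[CH:2]=[N+:7](/C)[O-:1].FC(F)(F)OC[C:4]#[CH:3]>>C[C@H:2]1[N:7](C)[O:1][CH:3]=[C:4]1COC(F)(F)F`. The two reactions shown share their class: either one, taken from left to right as drawn, is a 1,3-dipolar cycloaddition of a nitrone to an alkyne.

What stays the same in both: the left-hand side holds the nitrone, with C2 double-bonded to N7, a methyl group and a hydrogen on C2, and a methyl group and O1 on N7. N7 carries the positive formal charge, O1 the negative one. Its partner is a terminal alkyne: C3, with its hydrogen, triple-bonded to C4, and C4 bound to a methylene carbon. The right-hand side of each reaction is one molecule with a five-membered ring, running O1, C3, C4, C2, N7 and back to O1. Two bonds form: C2-C4 and O1-C3. C2-N7 drops to a single bond, C4-C3 is a double bond on the right, and the two formal charges are gone. The one changed group hangs on that methylene carbon: a furan ring in the 3-furyl member, and a trifluoromethoxy group, joined through its oxygen, in the trifluoromethoxy member. On the right, the methylene carbon stands outside the ring, still on C4. So on both sides the group sits one carbon away from C4, on no atom whose bonds change.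

The reaction energies compared are electronic ones, for the gas phase; two reaction energies within 1.0 kcal/mol of each other are too close to call; otherwise the more negative one is named as the lower; a reaction energy is, for both members, the difference between the separate, relaxed molecules of the two sides, left-hand side subtracted from right-hand side; at neither level is a structure relaxed again: reactants and products stand as optimised at B3LYP-D3(BJ)/def2-SVP. Taken at B3LYP-D3(BJ)/def2-SVP, the reaction energy is -49.3 kcal/mol in the 3-furyl member's case and -53.1 kcal/mol in the trifluoromethoxy member's; the trifluoromethoxy member's reaction energy is the lower of the two, by 3.8 kcal/mol. The 3-furyl member's reaction energy at ωB97M-V/def2-TZVP amounts to -49.0 kcal/mol, the trifluoromethoxy member's to -52.2 kcal/mol: a difference of 3.2 kcal/mol, and the trifluoromethoxy member lies lower. On paper, the trifluoromethoxy member's reaction forwards and the 3-furyl member's backwards add up to an exchange, whose energy is the trifluoromethoxy member's reaction energy less the 3-furyl member's. Putting ωB97M-V/def2-TZVP in place of B3LYP-D3(BJ)/def2-SVP shifts the 3-furyl member's reaction energy by +0.3 kcal/mol and the trifluoromethoxy member's by +0.9 kcal/mol; the difference between the two changes by 0.6 kcal/mol, from -3.8 kcal/mol to -3.2 kcal/mol. The count for this class covers 293 pairs built from 297 reactions: the median shift of a reaction energy is 0.9 kcal/mol in size, the median change of a difference 0.7 kcal/mol; eight in ten differences change by 1.9 kcal/mol or less; a lower member is named at B3LYP-D3(BJ)/def2-SVP in 188 pairs; at ωB97M-V/def2-TZVP that member stays lower in 174, gives way in none, and the call is too close in 14; this pair was itself counted. Given a further pair from this class, no correction is applied: the difference at B3LYP-D3(BJ)/def2-SVP is taken over at ωB97M-V/def2-TZVP, and eight times out of ten that misses by 1.9 kcal/mol or less; the ranking is kept in 174 of 188 ranked pairs; for a single reaction energy the median shift is 0.9 kcal/mol, above the difference's 0.7 kcal/mol yet under two times that; agreement between the two settings is counted; the accuracy of either level is a separate matter. This pair's own difference changes by 0.6 kcal/mol between the two settings, within the rule's 1.9 kcal/mol; and the trifluoromethoxy member keeps the lower reaction energy from B3LYP-D3(BJ)/def2-SVP to ωB97M-V/def2-TZVP.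

How often such an estimate holds was counted on some computed cases of the class; for further cases it may hold less often.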